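In `CC(C)O[C:7]1=[C:1](C(F)(F)F)[O:3][C:8](=[O:4])[C:10]1=[O:6]`, an isopropoxy group sits on C7 and a trifluoromethyl group on the neighbouring C1, and these two carbons carry the double bond of the ring. C8 bears O4 as a carbonyl group and is bonded to the ring oxygen O3 and to C10, which is itself a carbonyl carbon bearing O6. The whole step as drawn is `CC(C)O[C:7]1=[C:1](C(F)(F)F)[O:3][C:8](=[O:4])[C:10]1=[O:6]>>CC(C)O[C:7]([C:1](C(F)(F)F)=[O:3])=[C:10]=[O:6].[C-:8]#[O+:4]`. As drawn, from left to right, this step is a loss of carbon monoxide from a furan-2,3-dione to an alpha-oxoketene.

Reading the two sides against each other, two bonds break: O3-C8 and C8-C10. C8 leaves with O4 as carbon monoxide. O3-C1 rises to a double bond, C10-C7 rises to a double bond, C8-O4 rises to a triple bond, and C7-C1 drops to a single bond. The saddle point of this step and the minima on both sides were optimised at B3LYP-D3(BJ)/def2-SVP in the gas phase, and every other level here is a single point on those geometries. How high is the saddle point above the reactant, and how far does that number differ from level to level?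

Unless something else is named, an energy here is an electronic energy at B3LYP-D3(BJ)/def2-SVP in the gas phase, and a barrier is counted from the reactant at its lowest located minimum. The geometry's own level assigns the step a 30.4 kcal/mol barrier in electronic energy above the reactant at its lowest located minimum at B3LYP-D3(BJ)/def2-SVP in the gas phase. Among the single points, the level that shares its basis set comes first, with a 31.5 kcal/mol barrier in electronic energy above the reactant at its lowest located minimum at B3LYP/def2-SVP//B3LYP-D3(BJ)/def2-SVP in the gas phase. The level that keeps its functional and changes the basis set gives a 28.7 kcal/mol barrier in electronic energy above the reactant at its lowest located minimum at B3LYP-D3(BJ)/6-31G(d)//B3LYP-D3(BJ)/def2-SVP in the gas phase. The level that changes both gives a 28.9 kcal/mol barrier in electronic energy above the reactant at its lowest located minimum at M06-2X/6-311+G(d,p)//B3LYP-D3(BJ)/def2-SVP in the gas phase.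

Now the reaction energies, in the same order of levels. The geometry's own level assigns the step a reaction energy of 26.0 kcal/mol in electronic energy between the separate, relaxed molecules of the two sides at B3LYP-D3(BJ)/def2-SVP in the gas phase. The level that shares its basis set gives a reaction energy of 23.4 kcal/mol in electronic energy between the separate, relaxed molecules of the two sides at B3LYP/def2-SVP//B3LYP-D3(BJ)/def2-SVP in the gas phase. The level with the other basis set gives a reaction energy of 25.5 kcal/mol in electronic energy between the separate, relaxed molecules of the two sides at B3LYP-D3(BJ)/6-31G(d)//B3LYP-D3(BJ)/def2-SVP in the gas phase. The last level gives a reaction energy of 17.2 kcal/mol in electronic energy between the separate, relaxed molecules of the two sides at M06-2X/6-311+G(d,p)//B3LYP-D3(BJ)/def2-SVP in the gas phase.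

What, then, are the shifts of the barrier against the geometry's own level? For the level that shares its basis set, in electronic energy in the gas phase, the change from B3LYP-D3(BJ)/def2-SVP to B3LYP/def2-SVP//B3LYP-D3(BJ)/def2-SVP raises the barrier, counted from the reactant at its lowest located minimum, by 1.2 kcal/mol. For the level with the other basis set, in electronic energy in the gas phase, the change from B3LYP-D3(BJ)/def2-SVP to B3LYP-D3(BJ)/6-31G(d)//B3LYP-D3(BJ)/def2-SVP lowers the barrier, counted from the reactant at its lowest located minimum, by 1.7 kcal/mol. For the last level, in electronic energy in the gas phase, the change from B3LYP-D3(BJ)/def2-SVP to M06-2X/6-311+G(d,p)//B3LYP-D3(BJ)/def2-SVP lowers the barrier, counted from the reactant at its lowest located minimum, by 1.5 kcal/mol.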